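Both paths start from the same four-membered lactone, `C[C:6]1(C)[C:4](=O)[O:7][C@@H:9]1C#N`. C4 is the carbonyl carbon and O7 the ring oxygen; C6 carries two methyl groups, and C9 carries the cyano group and a hydrogen. Each path opens the ring by cutting two opposite ring bonds in one reaction step, and each gives two small molecules. The fork lies in which pair of bonds goes.

One choice is the loss of a ketene, `C[C:6]1(C)[C:4](=O)[O:7][C@@H:9]1C#N>>C[C:6](C)=[C:4]=O.N#C[CH:9]=[O:7]`. Here C6-C9 and O7-C4 break, while C6-C4 and C9-O7 each rise to a double bond. The products are the ketene `CC(C)=C=O` and the aldehyde `N#CC=O`.

The other choice is the loss of carbon dioxide, `C[C:6]1(C)[C:4](=O)[O:7][C@H:9]1C#N>>C[C:6](C)=[CH:9]C#N.O=[C:4]=[O:7]`. The lactone in this drawing is the mirror image of the one above, but either enantiomer can take either path. Here the pairs swap: C6-C4 and C9-O7 break, while C6-C9 and O7-C4 each rise to a double bond. The products are the alkene `CC(C)=CC#N` and carbon dioxide `O=C=O`.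

Before going on, a word on the yardstick: the bond orders are of Wiberg's kind, in the IAO basis and the charges are IAO charges, at B3LYP-D3(BJ)/def2-SVP. Three things are open. How far have the breaking bonds come at each transition state? How high is each barrier? And where does the charge sit as the ring comes apart?

Start with the loss of a ketene. In the calculation, on average the two breaking bonds stand at 68% of their change in bond order at the transition state of the loss of a ketene path, and the transition state of the loss of a ketene path is late. Which of the two breaking bonds has come further? Looking at the pair, at the transition state of the loss of a ketene path, C6-C9 is less advanced than O7-C4.

Now ask the same of the loss of carbon dioxide. The optimised structure tells us that on average the two breaking bonds stand at 58% of their change in bond order at the transition state of the loss of carbon dioxide path, and the transition state of the loss of carbon dioxide path is central. And the two breaking bonds here? Looking at this pair, at the transition state of the loss of carbon dioxide path, C9-O7 is further along than C6-C4.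

Now to the barriers: here the level is ωB97M-V/def2-TZVP//B3LYP-D3(BJ)/def2-SVP in the gas phase, energies are told in electronic energy and a barrier is measured from the reactant at its lowest located minimum, save where something else is named. In the calculation, from the loss of a ketene path to the loss of carbon dioxide path the barrier in electronic energy above the reactant at its lowest located minimum at ωB97M-V/def2-TZVP//B3LYP-D3(BJ)/def2-SVP in the gas phase goes down by 14.1 kcal/mol, from 60.9 kcal/mol to 46.8 kcal/mol. On that count, the loss of carbon dioxide path is favoured over the loss of a ketene path, of the paths computed. For comparison, the barrier in electronic energy above the reactant at its lowest located minimum at B3LYP-D3(BJ)/def2-SVP in the gas phase on the loss of carbon dioxide path, 39.4 kcal/mol, is lower than that on the loss of a ketene path, 57.2 kcal/mol.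

How do the two product pairs stand against the starting lactone? Here the reaction energy in electronic energy between the separate, relaxed molecules of the two sides at ωB97M-V/def2-TZVP//B3LYP-D3(BJ)/def2-SVP in the gas phase on the loss of a ketene path, 41.4 kcal/mol, is higher than that on the loss of carbon dioxide path, -18.6 kcal/mol.

Next, set the two transition states side by side. The mean share of their change in bond order that the two breaking bonds have made at the transition state of the loss of a ketene path, 68%, is larger than that at the transition state of the loss of carbon dioxide path, 58%. As for how evenly the two breaking bonds move, the synchronicity at the transition state of the loss of carbon dioxide path, 0.71, is smaller than that at the transition state of the loss of a ketene path, 0.85.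

That leaves the charges on the ring atoms. Take the ring carbon with the cyano group: the charge on C9 at the transition state of the loss of a ketene path, 0.18 e, is more positive than that at the transition state of the loss of carbon dioxide path, 0.04 e. Then the ring oxygen: the charge on O7 at the transition state of the loss of carbon dioxide path, -0.48 e, is more positive than that at the transition state of the loss of a ketene path, -0.52 e. Then the carbonyl carbon: the charge on C4 at the transition state of the loss of carbon dioxide path, 0.58 e, is more positive than that at the transition state of the loss of a ketene path, 0.50 e.

Does the charge on C4 at the transition state go along with the barrier here?

In this pair the lower barrier in electronic energy above the reactant at its lowest located minimum at ωB97M-V/def2-TZVP//B3LYP-D3(BJ)/def2-SVP in the gas phase goes with the more positive charge on C4 at the transition state.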